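How far along its path does the saddle point lie when this substituted cyclobutanone comes apart, and where does that put it among steps of its kind?

Let us start at the reactant end of the path, before any bond has started to change. The whole step as drawn is `C[Si](C)(C)O[C@H:3]1[CH2:9][C:1](=O)[CH2:7]1>>C[Si](C)(C)O[CH:3]=[CH2:7].O=[C:1]=[CH2:9]`. The step drawn here, read from left to right, is a [2+2] cycloreversion of a cyclobutanone to a ketene and an alkene.

Take the reactant atom by atom. It is `C[Si](C)(C)O[C@H:3]1[CH2:9][C:1](=O)[CH2:7]1`. Its ring holds four carbon atoms and nothing else. Walk round it from the carbonyl carbon. C1 carries the ketone oxygen by a double bond and has two ring neighbours, C9 and C7. Both of these are methylene groups, with two hydrogens each and no other substituent. Each of them is joined in turn to C3, and that closes the ring. C3 is the one ring carbon with a substituent of its own: it carries one hydrogen and an oxygen, and that oxygen carries a trimethylsilyl group.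

Now turn to the right-hand side. The alkene `[CH2:7]=[CH:3]O[Si](C)(C)C` is a trimethylsilyl vinyl ether. Its two alkene carbons are C3 and C7: C3 keeps its hydrogen and its oxygen with the silyl group, and C7 is a methylene end. The ketene `[CH2:9]=[C:1]=O` holds the other two ring carbons: C1 keeps the ketone oxygen, and C9 is its methylene end.

Set the two sides against each other and the changes can be read off. Two ring bonds break, C9-C3 and C7-C1, and these two share no atom. The other two ring bonds stay in place: C9-C1 rises to a double bond, the carbon-carbon bond of the ketene, and C3-C7 rises to a double bond, the alkene of the vinyl ether. Each breaking bond joins a methylene carbon to a ring carbon that bears oxygen: C9-C3 has the silyloxy group at its C3 end, and C7-C1 has the carbonyl group at its C1 end. The bond from C3 to its oxygen, the bond from that oxygen to silicon and the three methyl groups on silicon are drawn alike on both sides. One ring goes in, and two separate molecules come out.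

A bond's progress is the share made of its change in Wiberg bond order from end to end of the path; the energies, electronic, in the gas phase, at B3LYP-D3(BJ)/def2-SVP, count from the minimum at the reactant end of the path. The step has a barrier of 38.6 kcal/mol and a reaction energy of +18.7 kcal/mol. The saddle point has C9-C3 at 2.63 Å (bond order 0.25) and C7-C1 at 1.68 Å (bond order 0.71). On the mean the two breaking bonds have come 50% of their way at the saddle point; the 32 steps of its class computed alike show a median of 52%, eight of ten between 49% and 56%: this step lies at the lower edge of that span. Up to a reaction energy of +22.7 kcal/mol, their median, these steps make up the less uphill half, with saddle points at a median of 51%; the other half at 52%: in this class the two halves do not part clearly; this step is of the less uphill half. The 87 classes computed alike, cut in three by their median reaction energies: in the most downhill third (-107.9 kcal/mol to -31.5 kcal/mol) the classes' saddle points lie at a median of 27%, in the middle third at 39%, in the third at the uphill end (-9.5 kcal/mol to +39.7 kcal/mol) at 51%; this step's class, at +22.7 kcal/mol, is of the last third; for related steps textbooks know this direction, the more downhill the earlier the saddle point, as the Hammond postulate. In 97 of every 100 steps of this step's class the bond that stands in C9-C3's place is further along at the saddle point than the one in C7-C1's, in 0 the other way round; in 3 the two are level or no call can be made; in this step C9-C3 is the further along.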